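`[N-:6]=[N+:7]=[O:3].CC(=O)[C:5]1=[CH:2]C(=O)C=CC1=O>>CC(=O)[C@@:5]12C(=O)C=CC(=O)[C@@H:2]1[O:3][N:7]=[N:6]2`

`[N-:6]=[N+:7]=[O:3].COC(=O)[C:5]1=[CH:2]C(=O)C=CC1=O>>COC(=O)[C@@:5]12C(=O)C=CC(=O)[C@@H:2]1[O:3][N:7]=[N:6]2`

As drawn, from left to right, either reaction is a 1,3-dipolar cycloaddition of nitrous oxide to an alkene.

The two structures differ at one position, the group on C5: an acetyl group in the acetyl member, a methoxycarbonyl group in the methoxycarbonyl member. The atom of this group bonded to C5 is a carbonyl carbon in each case; it bears a methyl group in the acetyl member and a methoxy group in the methoxycarbonyl member. The alkene in either reaction is a substituted benzoquinone: a six-membered ring with two ring carbonyl groups opposite each other and two carbon-carbon double bonds, one of them C2-C5. C2 carries a hydrogen, and C2 and C5 are each bonded to one of the ring carbonyl carbons. Nitrous oxide is a chain of three atoms with N7 in the middle, N6 at one end and O3 at the other, drawn with a negative charge on N6 and a positive charge on N7. In both reactions two bonds form, O3-C2 and N6-C5, and none is drawn as breaking. C2-C5 drops to a single bond, and so does O3-N7. The varied group therefore sits directly on a reacting atom, one that gains a bond to N6. Each product is bicyclic: a new five-membered ring of C5, C2, O3, N7 and N6, with a double bond N6-N7 and no formal charges, is fused at C2-C5 to the six-membered ring, which keeps both ring carbonyl groups and its other carbon-carbon double bond.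

A gap is called only where it is larger than 1.0 kcal/mol; a barrier means, for both members, the height above the separated molecules; electronic energy and the level B3LYP-D3(BJ)/def2-SVP hold for every barrier here; no structure is optimised anew in the solvent model: the geometries are the gas-phase ones.

The acetyl member comes to a barrier of 24.6 kcal/mol in the gas phase, the methoxycarbonyl member to one of 26.1 kcal/mol; between the two lies a gap of 1.5 kcal/mol, the acetyl member being the lower.

The acetyl member's barrier stands at 25.2 kcal/mol and the methoxycarbonyl member's at 26.6 kcal/mol in a conductor-like polarizable continuum model of toluene, a gap of 1.4 kcal/mol with the acetyl member as the lower.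

The acetyl member's barrier moves by +0.6 kcal/mol from the gas phase to the conductor-like model of toluene, the methoxycarbonyl member's by +0.5 kcal/mol; with its sign, as the methoxycarbonyl member's barrier less the acetyl member's, the gap reads +1.5 kcal/mol and then +1.4 kcal/mol: a move of 0.1 kcal/mol.

Taking the counted pairs of the class together, 107 pairs of 124 reactions, the sizes of the moves have these medians: 0.2 kcal/mol for a barrier, 0.3 kcal/mol for a gap; for eight of ten gaps the move is 0.6 kcal/mol or less; among the 56 pairs with a called gap in the gas phase the order is the same in the conductor-like model of toluene for 54, the other way round for none and too close to call for 2; this pair is among those counted.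

When a further pair of the class is taken up, the gap in the conductor-like model of toluene is estimated as the gap in the gas phase, plus or minus 0.6 kcal/mol in eight cases of ten; the barriers themselves move no further in this class: 0.2 kcal/mol in the median against 0.3 kcal/mol; none of these numbers says how accurate the continuum model is.

The gap of this pair moves by 0.1 kcal/mol, which lies within the 0.6 kcal/mol of eight in ten; and the order stands: the lower barrier is the acetyl member's in the gas phase and in the conductor-like model of toluene.

How often such an estimate holds was counted on some computed cases of the class; for further cases it may hold less often.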